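`C/[N+:2]([CH2-:7])=[CH:4]\C#N.FC(F)(F)C(F)(F)[CH:9]=[CH2:3]>>C[N:2]1[CH2:7][CH2:3][C@@H:9](C(F)(F)C(F)(F)F)[C@@H:4]1C#N`

`C/[N+:2]([CH2-:7])=[CH:4]\C#N.C[CH:9]=[CH2:3]>>C[N:2]1[CH2:7][CH2:3][C@H:9](C)[C@H:4]1C#N`

Taken from left to right as drawn, each of the two reactions is a 1,3-dipolar cycloaddition of an azomethine ylide to an alkene.

Both the pentafluoroethyl member and the methyl member have the same azomethine ylide on the left-hand side: N2 carries a formal positive charge, C7 is a methylene end bonded to N2 with a formal negative charge, and C4 bears a cyano group and is joined to N2 by a double bond. Beside the ylide stands a terminal alkene, its double bond joining C9 and the methylene carbon C3. The right-hand side of each reaction is one molecule, a saturated five-membered ring of N2, C7, C3, C9 and C4. Two bonds are new on that side: C4-C9 forms, and C7-C3 forms. C9-C3 drops to a single bond. The double bond between the ylide's nitrogen and its cyano-bearing carbon is drawn single on the right-hand side, and both formal charges are gone. No bond breaks. C9 and C4 are stereocentres in the drawn products. The one group that is changed is the substituent on C9: pentafluoroethyl in the pentafluoroethyl member, methyl in the methyl member. On the left-hand side this group is bonded directly to C9, an atom of the alkene double bond and thus an atom whose bonds change. On the right-hand side it is on the same atom, now a ring carbon bonded to both C4 and C3.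

Reaction energies are ranked with their signs, the more negative being the lower, and not ranked at 1.0 kcal/mol or less apart; what is compared throughout is the electronic reaction energy in the gas phase; reactants and products keep the structures optimised at B3LYP-D3(BJ)/def2-SVP, at whichever level their energy is computed; a reaction energy is, for both members, the difference between the separate, relaxed molecules of the two sides, left-hand side subtracted from right-hand side. Taken at B3LYP/def2-SVP, the reaction energy is -51.7 kcal/mol in the pentafluoroethyl member's case and -50.7 kcal/mol in the methyl member's: a difference of 1.0 kcal/mol, too close to call. At B3LYP-D3(BJ)/def2-SVP, -60.4 kcal/mol is computed as the reaction energy of the pentafluoroethyl member, -57.7 kcal/mol as that of the methyl member, so that the pentafluoroethyl member lies 2.7 kcal/mol lower. Run the methyl member's reaction forwards and the pentafluoroethyl member's backwards, on paper: the energy of that exchange is the methyl member's reaction energy less the pentafluoroethyl member's. From B3LYP/def2-SVP to B3LYP-D3(BJ)/def2-SVP, -8.7 kcal/mol is the shift of the pentafluoroethyl member's reaction energy and -7.0 kcal/mol that of the methyl member's; the difference reads +1.0 kcal/mol at B3LYP/def2-SVP and +2.7 kcal/mol at B3LYP-D3(BJ)/def2-SVP and so changes by 1.7 kcal/mol. From 354 reactions of this class 381 pairs were formed and counted: the median shift of a reaction energy is 7.8 kcal/mol in size, the median change of a difference 0.7 kcal/mol; eight in ten differences change by 1.3 kcal/mol or less; a lower member is named at B3LYP/def2-SVP in 302 pairs; at B3LYP-D3(BJ)/def2-SVP that member stays lower in 269, gives way in 2, and the call is too close in 31; this pair is one of the pairs counted for the class. If a further pair from the class is to be judged, take the difference as it stands at B3LYP/def2-SVP and use that value at B3LYP-D3(BJ)/def2-SVP: eight pairs out of ten stay within 1.3 kcal/mol; in 269 of the 302 ranked pairs the lower member stays the same; a difference changes by 0.7 kcal/mol in the median, a reaction energy on its own shifts by 7.8 kcal/mol: at least twice as much; the counts compare one setting with the other and give no verdict on either level. This pair: a change of 1.7 kcal/mol in the difference, outside the 1.3 kcal/mol that covers eight pairs in ten; the call is too close at B3LYP/def2-SVP; at B3LYP-D3(BJ)/def2-SVP the lower reaction energy belongs to the pentafluoroethyl member.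

How often such an estimate holds was counted on some computed cases of the class; for further cases it may hold less often.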